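`CS[C:2](=[S:8])[O:6][CH2:5][CH2:4]N(C)C(C)=O>>CS[C:2]([SH:8])=[O:6].CC(=O)N(C)[CH:4]=[CH2:5]`

`CS[C:2](=[S:8])[O:6][CH2:5][CH2:4]CC#N>>CS[C:2]([SH:8])=[O:6].N#CC[CH:4]=[CH2:5]`

The pair shown is made of two reactions of a single class: each time, from left to right as drawn, a Chugaev elimination.

The two structures differ in a single place: the group on C4, an acetyl(methyl)amino group in the acetyl(methyl)amino member and a cyanomethyl group in the cyanomethyl member. On the left-hand side of each reaction stands one molecule, in which C2 carries a methylthio group, S8 by a double bond and O6 by a single bond, and O6 is joined through C5 to C4, which bears H4. On the right-hand side stand two molecules. One is built on C2, with O6 now the doubly bonded atom and the former H4 on S8. The other is an alkene made of C4 and C5. The bond H4-S8 is new on the right-hand side; H4-C4 and C5-O6 are gone. C2-S8 drops to a single bond, O6-C2 rises to a double bond, and C4-C5 rises to a double bond. The changed group stands directly on C4, an atom whose bonds change: on the left-hand side on a saturated carbon, on the right-hand side on one end of the alkene. In the acetyl(methyl)amino member its nitrogen is the atom bonded to C4; in the cyanomethyl member a methylene carbon is bonded to C4, and the cyano group stands on that methylene carbon.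

One definition serves both members: right-hand side less left-hand side, taken between the separate, relaxed molecules of the two sides; two reaction energies within 1.0 kcal/mol of each other are too close to call; otherwise the more negative one is named as the lower; what is compared throughout is the reaction energy at B3LYP-D3(BJ)/def2-SVP in the gas phase; structures are not part of the comparison: reactants and products are those of B3LYP-D3(BJ)/def2-SVP, and so are the harmonic frequencies; in the zero-point-corrected energy each molecule's electronic energy is raised by the zero-point energy of its harmonic vibrations. The acetyl(methyl)amino member has a reaction energy of 10.3 kcal/mol in electronic energy, the cyanomethyl member one of 16.0 kcal/mol; the difference comes to 5.7 kcal/mol, and the lower value belongs to the acetyl(methyl)amino member. In the zero-point-corrected energy, 5.3 kcal/mol is computed as the reaction energy of the acetyl(methyl)amino member, 10.6 kcal/mol as that of the cyanomethyl member; the acetyl(methyl)amino member's reaction energy is the lower of the two, by 5.3 kcal/mol. The difference, the cyanomethyl member's reaction energy less the acetyl(methyl)amino member's, is itself a reaction energy: that of a formal exchange, the cyanomethyl member's reaction run forwards and the acetyl(methyl)amino member's run backwards. The acetyl(methyl)amino member's reaction energy shifts by -5.0 kcal/mol between electronic energy and the zero-point-corrected energy; the cyanomethyl member's shifts by -5.4 kcal/mol; that takes the difference from +5.7 kcal/mol to +5.3 kcal/mol: a change of 0.4 kcal/mol. For this class the count runs over 124 pairs, which draw on 141 reactions: signs aside, the median is 5.1 kcal/mol for a reaction energy's shift and 0.2 kcal/mol for a difference's change, and 0.4 kcal/mol bounds the change in eight pairs out of ten; for the 96 pairs that can be ranked in electronic energy, the ranking in the zero-point-corrected energy is the same in 94, reversed in none and too close to call in 2; the pairs counted for the class include this pair. On a further pair from this class, take the difference in the zero-point-corrected energy to be its value in electronic energy: within 0.4 kcal/mol of that value eight times out of ten; of the 96 ranked pairs the ranking survives in 94; a difference changes by 0.2 kcal/mol in the median, a reaction energy on its own shifts by 5.1 kcal/mol: at least twice as much; agreement between the two settings is counted; the accuracy of the harmonic treatment is a separate matter. The rule, applied to this pair, misses by 0.4 kcal/mol, within the 0.4 kcal/mol allowed; the ranking is the same both times: the acetyl(methyl)amino member lies lower in electronic energy and in the zero-point-corrected energy.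

How often such an estimate holds was counted on some computed cases of the class; for further cases it may hold less often.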